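Both reactions join trimethylsilyl azide, `C[Si](C)(C)[N:6]=[N+:7]=[N-:4]`, to an alkene, and the two alkenes differ in one group: the methoxymethyl member carries `[CH2:2]=[CH:9]COC`, the formyl member `[CH2:2]=[CH:9]C=O`. The group sits directly on C9, an atom that gains a bond: N4-C9 forms there, to the terminal azide nitrogen, while N6-C2 forms at the methylene end of the alkene, on the nitrogen that bears the silyl group. In the same step N6-N7 and C2-C9 each drop to a single bond, and the products are five-membered rings, `COC[C@@H:9]1[CH2:2][N:6]([Si](C)(C)C)[N:7]=[N:4]1` and `C[Si](C)(C)[N:6]1[CH2:2][C@@H:9](C=O)[N:4]=[N:7]1`. In the methoxymethyl member a methylene carbon links C9 to the ether oxygen; in the formyl member the carbonyl carbon stands on C9 itself.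

What does this one group on C9 do to the height of the barrier? Does its effect show at N4-C9, the bond at its own carbon, at N6-C2, at the remote end of the alkene, or at both? What follows is electronic energy at ωB97M-V/def2-TZVP on geometries from B3LYP-D3(BJ)/def2-SVP in the gas phase wherever nothing else is named, with each barrier counted from the separated molecules. On the barrier itself, going from the methoxymethyl member to the formyl member lowers the barrier in electronic energy above the separated molecules at ωB97M-V/def2-TZVP//B3LYP-D3(BJ)/def2-SVP in the gas phase by 4.9 kcal/mol, from 22.3 kcal/mol to 17.4 kcal/mol.

Now the transition states, one bond at a time. The group stands on C9, and the bond to ask about next is N4-C9: how long is it in each member? N4-C9 at the transition state of the formyl member, 2.27 Å, is longer than that bond at the transition state of the methoxymethyl member, 2.12 Å. At the methylene end, how long is N6-C2? N6-C2 at the transition state of the methoxymethyl member, 2.10 Å, is longer than that bond at the transition state of the formyl member, 1.95 Å. Within each member the two new bonds can be set against each other. N6-C2 at the transition state of the methoxymethyl member, 2.10 Å, and N4-C9, 2.12 Å, are about the same, and N4-C9 at the transition state of the formyl member, 2.27 Å, is longer than N6-C2, 1.95 Å.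

How far has each bond come in its bond order? By bond order is meant the Wiberg bond order in the IAO basis, at B3LYP-D3(BJ)/def2-SVP. The share of its change in bond order that N4-C9 has made at the transition state of the formyl member, 31%, is smaller than that at the transition state of the methoxymethyl member, 38%, while the share of its change in bond order that N6-C2 has made at the transition state of the methoxymethyl member, 38%, is smaller than that at the transition state of the formyl member, 49%. For the position of each transition state on the path, the transition state of the methoxymethyl member is early, and the transition state of the formyl member is central. The step ends at the ring; in the calculation, the reaction energy in electronic energy between the separate, relaxed molecules of the two sides at ωB97M-V/def2-TZVP//B3LYP-D3(BJ)/def2-SVP in the gas phase for the methoxymethyl member, -25.3 kcal/mol, is lower than that for the formyl member, -21.2 kcal/mol.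

Does the barrier go along with the N4-C9 distance at the transition state here? 

In this pair the lower barrier in electronic energy above the separated molecules at ωB97M-V/def2-TZVP//B3LYP-D3(BJ)/def2-SVP in the gas phase goes with the longer N4-C9 distance at the transition state.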